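Which bonds have to be made and which broken in `N#CC[C:5](/[CH:1]=[CH:6]\[CH:11]=[CH2:3])=[CH:8]/[CH:9]=[CH2:10]>>N#CC[C:5]1=[CH:1]/[CH:6]=[CH:11]\[CH2:3][CH2:10]/[CH:9]=[CH:8]\1`? C3-C10 forms, between the two methylene ends of the chain, and nothing is drawn as breaking. A sceptic still reads along the drawing, because the double bonds are drawn in new places. C3-C11 drops to a single bond, C6-C1 drops to a single bond, C5-C8 drops to a single bond and C9-C10 drops to a single bond. C11-C6 rises to a double bond, C1-C5 rises to a double bond and C8-C9 rises to a double bond. Counting round the drawn product gives the ring: C3, C10, C9, C8, C5, C1, C6 and C11, eight atoms, with the cyanomethyl group on C5 outside it.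

The step drawn here, read from left to right, is an 8 pi electrocyclic ring closure of an octatetraene. The barrier is counted from the lowest conformer of the tetraene; the reactant end of the computed path is a coiled form of the chain that lies above that conformer, so a height counted from that end is smaller and is not the barrier of the reaction.

What does any height for this step rest on? The saddle point and the minima on both sides were optimised at B3LYP-D3(BJ)/def2-SVP in the gas phase. M06-2X/6-31G(d) and M06-2X/def2-TZVP enter as single points on those structures. One thing has to be settled before any energy is quoted: energies are given in electronic energy at B3LYP-D3(BJ)/def2-SVP in the gas phase and a barrier is counted from the reactant at its lowest located minimum, unless something else is named.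

Three things are open. What does each change of level do to the barrier? How high is the barrier at each level? And what becomes of the reaction energy?

The two single-point levels share a functional and differ in basis set, so they can be taken one after the other. Set against B3LYP-D3(BJ)/def2-SVP, M06-2X/6-31G(d)//B3LYP-D3(BJ)/def2-SVP raises the barrier, counted from the reactant at its lowest located minimum, by 3.2 kcal/mol; both barriers are in electronic energy in the gas phase. Then comes the other basis set: set against B3LYP-D3(BJ)/def2-SVP, M06-2X/def2-TZVP//B3LYP-D3(BJ)/def2-SVP raises the barrier, counted from the reactant at its lowest located minimum, by 4.9 kcal/mol; both barriers are in electronic energy in the gas phase.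

A shift leaves open where the barrier actually stands, and that needs the heights themselves. The calculation starts from a barrier of 11.8 kcal/mol at B3LYP-D3(BJ)/def2-SVP in the gas phase, in electronic energy, above the reactant at its lowest located minimum. With the structures kept, the next level yields a barrier of 15.0 kcal/mol at M06-2X/6-31G(d)//B3LYP-D3(BJ)/def2-SVP in the gas phase, in electronic energy, above the reactant at its lowest located minimum. The third level in the series yields a barrier of 16.7 kcal/mol at M06-2X/def2-TZVP//B3LYP-D3(BJ)/def2-SVP in the gas phase, in electronic energy, above the reactant at its lowest located minimum.

There remains the energy between the two ends of the step, asked in the same order of levels. For the ring closure, the calculation arrives at a -14.9 kcal/mol reaction energy at B3LYP-D3(BJ)/def2-SVP in the gas phase, in electronic energy, between the reactant and the product, each at its lowest located minimum. The next level brings a -17.6 kcal/mol reaction energy at M06-2X/6-31G(d)//B3LYP-D3(BJ)/def2-SVP in the gas phase, in electronic energy, between the reactant and the product, each at its lowest located minimum. The third level brings a -14.5 kcal/mol reaction energy at M06-2X/def2-TZVP//B3LYP-D3(BJ)/def2-SVP in the gas phase, in electronic energy, between the reactant and the product, each at its lowest located minimum.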